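`FC(F)(F)[C:5]#[N+:9][O-:8].C[C:4](F)=[CH2:7]`

Two bonds have to be made: C5-C4 forms and O8-C7 forms. No bond is listed as breaking outright. The partners are `FC(F)(F)[C:5]#[N+:9][O-:8]`, in which C5 carries a trifluoromethyl group and is drawn triply bonded to N9, with O8 as the negatively charged terminus, and `C[C:4](F)=[CH2:7]`, in which C4 carries a methyl group and a fluorine atom and C7 is a methylene end. As drawn, C5-N9 drops to a double bond, and C4-C7 drops to a single bond. The result is `C[C@@:4]1(F)[C:5](C(F)(F)F)=[N:9][O:8][CH2:7]1`, a ring in which the fluorine-bearing carbon sits next to the carbon with the trifluoromethyl group, and the methylene carbon is bonded to oxygen. At the saddle point the reacting atoms form a ring of five atoms, namely C4, C5, N9, O8 and C7.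

The structures say which bonds change, but they give no height for the climb. How high is the barrier at the level that located the saddle point? What do the other levels give when they are applied as single points to the optimised saddle point and minima? By how much does each of these numbers differ from the number of the geometry's own level? A convention is needed to begin with: the level is B3LYP-D3(BJ)/def2-SVP in the gas phase and the energies are given in electronic energy, unless something else is named; a barrier is counted from the separated molecules.

The optimisation itself yields a 12.6 kcal/mol barrier in electronic energy above the separated molecules at B3LYP-D3(BJ)/def2-SVP in the gas phase. The next level in line returns a 13.4 kcal/mol barrier in electronic energy above the separated molecules at PBE0-D3(BJ)/def2-SVP//B3LYP-D3(BJ)/def2-SVP in the gas phase. A single point of another kind has a 17.2 kcal/mol barrier in electronic energy above the separated molecules at M06-2X/6-311+G(d,p)//B3LYP-D3(BJ)/def2-SVP in the gas phase. Then comes a 16.6 kcal/mol barrier in electronic energy above the separated molecules at ωB97X-D/def2-SVP//B3LYP-D3(BJ)/def2-SVP in the gas phase. The remaining level of the set has a 19.5 kcal/mol barrier in electronic energy above the separated molecules at ωB97X-D/def2-TZVP//B3LYP-D3(BJ)/def2-SVP in the gas phase.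

The energy of the whole step is a separate quantity, taken in the same sequence of levels. The geometry's own level has a -45.3 kcal/mol reaction energy in electronic energy between the separate, relaxed molecules of the two sides at B3LYP-D3(BJ)/def2-SVP in the gas phase. It is accompanied by a -51.2 kcal/mol reaction energy in electronic energy between the separate, relaxed molecules of the two sides at PBE0-D3(BJ)/def2-SVP//B3LYP-D3(BJ)/def2-SVP in the gas phase. Next stands a -52.8 kcal/mol reaction energy in electronic energy between the separate, relaxed molecules of the two sides at M06-2X/6-311+G(d,p)//B3LYP-D3(BJ)/def2-SVP in the gas phase. The remaining two levels come out as a -51.7 kcal/mol reaction energy in electronic energy between the separate, relaxed molecules of the two sides at ωB97X-D/def2-SVP//B3LYP-D3(BJ)/def2-SVP in the gas phase and a -47.3 kcal/mol reaction energy in electronic energy between the separate, relaxed molecules of the two sides at ωB97X-D/def2-TZVP//B3LYP-D3(BJ)/def2-SVP in the gas phase.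

There remain the shifts of the barrier against the geometry's own level, again level by level. In electronic energy in the gas phase, the change from B3LYP-D3(BJ)/def2-SVP to PBE0-D3(BJ)/def2-SVP//B3LYP-D3(BJ)/def2-SVP moves the barrier, counted from the separated molecules, by 0.8 kcal/mol, which counts as about the same. In electronic energy in the gas phase, the change from B3LYP-D3(BJ)/def2-SVP to M06-2X/6-311+G(d,p)//B3LYP-D3(BJ)/def2-SVP raises the barrier, counted from the separated molecules, by 4.6 kcal/mol. In electronic energy in the gas phase, the change from B3LYP-D3(BJ)/def2-SVP to ωB97X-D/def2-SVP//B3LYP-D3(BJ)/def2-SVP raises the barrier, counted from the separated molecules, by 4.0 kcal/mol. In electronic energy in the gas phase, the change from B3LYP-D3(BJ)/def2-SVP to ωB97X-D/def2-TZVP//B3LYP-D3(BJ)/def2-SVP raises the barrier, counted from the separated molecules, by 6.9 kcal/mol.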